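The forecaster saw structures and the bonds that change, and nothing else. The reaction as drawn is `C[O:8][CH2:7][CH:9](O)[CH2:5]N>>C[O:8][CH:9](O)[CH2:7][CH2:5]N`. No number of any calculation was in view, neither an energy nor a length. In the reactant C7 carries O8 and C9 carries C5, and C7 and C9 are bonded to each other. In the product O8 stands on C9 and C5 stands on C7, and the bond between C7 and C9 survives. So C7-O8 breaks and C9-C5 breaks, while C7-C5 forms and C9-O8 forms.

What should such a swap cost? The forecaster reasoned that a neutral, closed-shell molecule would offer no ring or charge to assist it. It argued that both migrating groups would have to pass through bridged, half-bonded geometries. It thought that C7 and C9 would become pentacoordinate-like. The forecaster judged that the hydroxyl on C9 and the lone pairs on O8 would give some help but not much. It expected the amino group on C5 to act only weakly, through induction and polarization. The forecaster concluded that none of this would change the picture of a hard four-centre crossing.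

What should the transition state look like? The forecaster reasoned that the two ends should be close in energy, and that the transition state should therefore stand roughly midway along the path. It pictured long bridging bonds, with the two forming bonds stretched relative to their final values but clearly engaged.

How high is the barrier in the calculation? Energies are given in electronic energy at ωB97M-V/def2-TZVP//B3LYP-D3(BJ)/def2-SVP in the gas phase, unless something else is named, and a barrier is counted from the minimum at the reactant end of the path. Keeping the structures of the saddle point and of the minima on both sides as B3LYP-D3(BJ)/def2-SVP gave them, the barrier in electronic energy above the minimum at the reactant end of the path in the gas phase is 87.7 kcal/mol at B3LYP-D3(BJ)/def2-SVP, 95.4 kcal/mol at M06-2X/def2-TZVP and 93.8 kcal/mol at ωB97M-V/def2-TZVP. The blind forecast of 62.0 kcal/mol for the barrier in electronic energy above the minimum at the reactant end of the path at ωB97M-V/def2-TZVP//B3LYP-D3(BJ)/def2-SVP in the gas phase lies 31.8 kcal/mol under the calculated value.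

And the balance of the whole step? For the step as drawn the calculation reports a -6.7 kcal/mol reaction energy in electronic energy between the minima at the two ends of the path at ωB97M-V/def2-TZVP//B3LYP-D3(BJ)/def2-SVP in the gas phase. At this level the step runs further downhill than the forecast of two ends close in energy suggested.

What do the new bonds measure? At the transition state the reacting atoms form a ring of four atoms. Take the new carbon-carbon bond. The product end of the path has C7-C5 measuring 1.54 Å at the product end of the path, and the transition state has C7-C5 measuring 2.12 Å at the transition state. The forecast of 2.15 Å for C7-C5 is 0.03 Å longer than the calculated value and counts as a hit.

Now the new carbon-oxygen bond. The optimised product has C9-O8 measuring 1.41 Å at the product end of the path, and the transition state has C9-O8 measuring 2.43 Å at the transition state. The forecast of 1.95 Å for C9-O8 is 0.48 Å shorter than the calculated value.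

What of the two old bonds? The reactant end of the path has C9-C5 measuring 1.54 Å at the reactant end of the path and C7-O8 measuring 1.40 Å. The transition state has C9-C5 measuring 2.28 Å at the transition state and C7-O8 measuring 2.13 Å.

Which motion carries the molecule across the saddle? The transition state has a single imaginary frequency of 704i cm-1. Of the stretching of the four forming and breaking bonds in the imaginary mode, C7-O8 makes up 41%, and of the stretching of the four forming and breaking bonds in the imaginary mode, C7-C5 makes up 40%. Of the stretching of the four forming and breaking bonds in the imaginary mode, C9-C5 makes up 13%, and of the stretching of the four forming and breaking bonds in the imaginary mode, C9-O8 makes up 6%.

Where along the path does the transition state stand? By bond order is meant the Wiberg bond order in the IAO basis, by charge the IAO charge, at B3LYP-D3(BJ)/def2-SVP. The bond order of C7-C5 at the transition state, 0.37, is larger than that of C9-O8, 0.11. The bond order of C9-C5 at the transition state, 0.24, and that of C7-O8, 0.22, are about the same. For the new bonds, C7-C5 has covered 37% of the way to its product bond order at the transition state, and C9-O8 has covered 8% of the way to its product bond order. For the old bonds, C9-C5 has covered 76% of the way to its product bond order, and C7-O8 has covered 80% of the way to its product bond order. The step has a synchronicity of 0.64 at the transition state. On average the four forming and breaking bonds stand at 50% of their change in bond order at the transition state. The blind forecast that the transition state would be central holds: the saddle point is central.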